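I begin with the bonds, and I read them off the drawing: `CC(C)/[N:3]=[C:6](\C)[N-:4][N+:5]#[C:8]c1ccco1>>CC(C)[n:3]1[c:6](C)[n:4][n:5][c:8]1-c1ccco1`. One bond has to form, C8-N3, and none has to break. The step drawn here, read from left to right, is a ring closure of an N-imidoyl nitrile imine to a 4H-1,2,4-triazole. I walk along the chain. N3 carries the isopropyl group and is doubly bonded to C6. C6 carries a methyl group and is joined to N4, which bears the negative charge. N4 is joined to N5, which bears the positive charge. N5 is triply bonded to C8, and C8 carries the furan ring. Closing C8-N3 gives a ring of N3, C6, N4, N5 and C8. With the product drawn in localised bonds, C6-N3 drops to a single bond. In that same drawing, N4-C6 rises to a double bond, and N5-C8 drops from a triple to a double bond.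

Now the energy. How high is the saddle point, and what becomes of that number as I change the kind of energy? I need a reference: unless something else is named, an energy here is an electronic energy at ωB97M-V/def2-TZVP on geometries from B3LYP-D3(BJ)/def2-SVP in the gas phase and a barrier is counted from the minimum at the reactant end of the path. For this closure the calculation finds a 2.3 kcal/mol barrier at ωB97M-V/def2-TZVP//B3LYP-D3(BJ)/def2-SVP in the gas phase, in electronic energy, above the minimum at the reactant end of the path.

With zero-point energy I have a 1.9 kcal/mol barrier at ωB97M-V/def2-TZVP//B3LYP-D3(BJ)/def2-SVP in the gas phase, in electronic energy with zero-point energy, above the minimum at the reactant end of the path. The barrier, counted from the minimum at the reactant end of the path, moves by 0.4 kcal/mol when electronic energy with zero-point energy takes the place of electronic energy at B3LYP-D3(BJ)/def2-SVP in the gas phase: the two values count as about the same.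

The enthalpy of activation is the difference in enthalpy between the saddle point and the reactant minimum, a heat content that carries the vibrational energy at the given temperature. Here I write down a 1.3 kcal/mol barrier at ωB97M-V/def2-TZVP//B3LYP-D3(BJ)/def2-SVP in the gas phase, in enthalpy, above the minimum at the reactant end of the path. The barrier, counted from the minimum at the reactant end of the path, moves by 1.0 kcal/mol when enthalpy takes the place of electronic energy at B3LYP-D3(BJ)/def2-SVP in the gas phase: the two values count as about the same.

Taken harmonically, free energy yields a 3.9 kcal/mol barrier at ωB97M-V/def2-TZVP//B3LYP-D3(BJ)/def2-SVP in the gas phase, in free energy (harmonic, 1 atm), above the minimum at the reactant end of the path. The barrier, counted from the minimum at the reactant end of the path, rises by 1.6 kcal/mol when free energy (harmonic, 1 atm) takes the place of electronic energy at B3LYP-D3(BJ)/def2-SVP in the gas phase. Then I treat the low modes after Grimme, and I get a 3.0 kcal/mol barrier at ωB97M-V/def2-TZVP//B3LYP-D3(BJ)/def2-SVP in the gas phase, in free energy (low modes after Grimme, 1 atm), above the minimum at the reactant end of the path. The barrier, counted from the minimum at the reactant end of the path, moves by 0.7 kcal/mol when free energy (low modes after Grimme, 1 atm) takes the place of electronic energy at B3LYP-D3(BJ)/def2-SVP in the gas phase: the two values count as about the same.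

The standard state remains, so I switch it. For the harmonic treatment I now have a 3.9 kcal/mol barrier at ωB97M-V/def2-TZVP//B3LYP-D3(BJ)/def2-SVP in the gas phase, in free energy (harmonic, 1 M), above the minimum at the reactant end of the path. For the low modes after Grimme I note a 3.0 kcal/mol barrier at ωB97M-V/def2-TZVP//B3LYP-D3(BJ)/def2-SVP in the gas phase, in free energy (low modes after Grimme, 1 M), above the minimum at the reactant end of the path.

Where does the step lead? The step has a -63.6 kcal/mol reaction energy at ωB97M-V/def2-TZVP//B3LYP-D3(BJ)/def2-SVP in the gas phase, in electronic energy, between the minima at the two ends of the path. It also has a -56.7 kcal/mol reaction energy at B3LYP-D3(BJ)/def2-SVP in the gas phase, in electronic energy, between the minima at the two ends of the path.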